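The question is how high the barrier of this step is.

In the reaction as drawn, `C/[C:6](C1OCCO1)=[S+:1]\[O-:3].OC[C:7]#[CH:9]>>C[C@:6]1(C2OCCO2)[S:1][O:3][CH:9]=[C:7]1CO`, C6 carries a methyl group and a ring with two oxygen atoms. C6 is doubly bonded to S1, which bears a positive charge and the negatively charged O3. On the other side, C7 of the alkyne carries a hydroxymethyl group and C9 carries one hydrogen. Two new bonds form, C6-C7 and O3-C9. C6-S1 drops to a single bond, and the triple bond C7-C9 becomes a double bond. At the transition state the reacting atoms form a ring of five atoms. The step drawn here, read from left to right, is a 1,3-dipolar cycloaddition of a sulfine (a thiocarbonyl oxide) to an alkyne. This sulfine has two forms, and this step starts from the one with the larger group on carbon across from the oxygen; its barrier and reaction energy count from that form alone.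

One saddle point can be quoted as several numbers. Which kind of energy is meant, and from which starting point is it counted?

Take the reference case: energies are given in electronic energy at ωB97M-V/def2-TZVP//B3LYP-D3(BJ)/def2-SVP in the gas phase and a barrier is counted from the separated molecules, unless something else is named. The calculation gives this step a 23.9 kcal/mol barrier in electronic energy above the separated molecules at ωB97M-V/def2-TZVP//B3LYP-D3(BJ)/def2-SVP in the gas phase.

Now the kinds of energy, one at a time. The next entry on the ladder is a 25.6 kcal/mol barrier in electronic energy with zero-point energy above the separated molecules at ωB97M-V/def2-TZVP//B3LYP-D3(BJ)/def2-SVP in the gas phase. The enthalpy of activation is the heat content of the saddle point minus that of the starting point, with zero-point and thermal terms included. For this step the enthalpy entry is a 24.7 kcal/mol barrier in enthalpy above the separated molecules at ωB97M-V/def2-TZVP//B3LYP-D3(BJ)/def2-SVP in the gas phase. Free energy comes next, as a 39.3 kcal/mol barrier in free energy (harmonic, 1 atm) above the separated molecules at ωB97M-V/def2-TZVP//B3LYP-D3(BJ)/def2-SVP in the gas phase. A separate treatment of the low modes brings a 39.6 kcal/mol barrier in free energy (low modes after Grimme, 1 atm) above the separated molecules at ωB97M-V/def2-TZVP//B3LYP-D3(BJ)/def2-SVP in the gas phase. The standard state is the remaining setting, and the harmonic treatment there yields a 37.4 kcal/mol barrier in free energy (harmonic, 1 M) above the separated molecules at ωB97M-V/def2-TZVP//B3LYP-D3(BJ)/def2-SVP in the gas phase. With the low modes treated apart, the same standard state yields a 37.7 kcal/mol barrier in free energy (low modes after Grimme, 1 M) above the separated molecules at ωB97M-V/def2-TZVP//B3LYP-D3(BJ)/def2-SVP in the gas phase.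

Each count so far starts from the separated molecules. The two partners also form a complex, a minimum at the reactant end of the path, and a count can start there. From that zero the step has a 30.9 kcal/mol barrier in electronic energy above the complex of the two partners at ωB97M-V/def2-TZVP//B3LYP-D3(BJ)/def2-SVP in the gas phase. The free-energy count from the same zero comes to a 35.4 kcal/mol barrier in free energy (harmonic, 1 M) above the complex of the two partners at ωB97M-V/def2-TZVP//B3LYP-D3(BJ)/def2-SVP in the gas phase. How far apart do the two zeros lie? Counted from the complex of the two partners the barrier in electronic energy at B3LYP-D3(BJ)/def2-SVP in the gas phase is 11.1 kcal/mol higher than counted from the separated molecules. One caution: in a basis of this size each partner borrows the other's basis functions once the two are close, which lowers the complex and the transition state by a few kcal/mol against the separated molecules (basis-set superposition).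

Where does the step lead? The ring closure has a -58.2 kcal/mol reaction energy in electronic energy between the minima at the two ends of the path at B3LYP-D3(BJ)/def2-SVP in the gas phase. It also has a -48.7 kcal/mol reaction energy in electronic energy between the minima at the two ends of the path at ωB97M-V/def2-TZVP//B3LYP-D3(BJ)/def2-SVP in the gas phase.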